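On seeing the two structures, the forecaster thought of a cycloaddition that would close a ring with oxygen in it. As drawn, the reaction is `Br[C:6](=[CH2:3])[CH:9]=[O:4].CO[C:1](OC)=[CH2:8]>>CO[C:1]1(OC)[CH2:3][C:6](Br)=[CH:9][O:4][CH2:8]1`, and partner A is `[CH2:3]=[C:6](Br)[CH:9]=[O:4]`, which bears C3, O4, C6 and C9, and partner B is `[CH2:8]=[C:1](OC)OC`, which bears C1 and C8. In partner A the methylene carbon C3 is doubly bonded to C6, which bears the bromine, and C6 is joined to the aldehyde carbon C9 with its oxygen O4. In partner B the carbon C1 bears both methoxy groups and is doubly bonded to the methylene carbon C8. The product `CO[C:1]1(OC)[CH2:8][O:4][CH:9]=[C:6](Br)[CH2:3]1` is a six-membered ring. To reach it, C3-C1 forms and O4-C8 forms, while C6-C9 rises to a double bond; C3-C6, C9-O4 and C1-C8 each drop to a single bond.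

The forecaster reasoned that partner A would be the electron-poor component and partner B the electron-rich one. It reasoned that the electron density of partner B should gather on C8. The forecaster judged the pairing of the termini asked for here to be the electronically mismatched one, since C8 would naturally attack C3. It expected that the polar help available to the other pairing would largely be missing. The two methoxy groups at C1 were expected to add to the cost of the approach to C3, and the price of bringing two molecules together was expected to come on top in free energy. From all this the forecaster concluded that the barrier should lie above that of an ordinary cycloaddition of an electron-rich alkene. For the geometry, the forecaster argued that a weak polar bias should leave the two new bonds unequal to a moderate degree only. It pictured C3 as the electrophilic site of partner A, so that C3-C1 would be the tighter contact and O4-C8 would remain the longer one. With both contacts still beyond bonding distance, the forecaster pictured a saddle point that would stand midway between the two sides.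

Now the calculation, beginning with the course of the reaction: the path runs in one stage. The optimised saddle point has a single imaginary frequency of 619i cm-1. The carbon-carbon contact comes out with C3-C1 at 2.09 Å at the transition state, against C3-C1 at 1.54 Å at the product end of the path. The blind forecast of 2.15 Å for C3-C1 at the transition state was 0.06 Å too long, which counts as a hit. The contact between oxygen and carbon is found with O4-C8 at 2.00 Å, against O4-C8 at 1.42 Å at the product end of the path. For this second distance, the blind forecast of 2.35 Å for O4-C8 at the transition state was 0.35 Å too long. The guess that O4-C8 would remain the longer of the two contacts does not hold.

How far have the bonds come? As a convention for what comes next, the bond orders are of Wiberg's kind, in the IAO basis and the charges are IAO charges, at B3LYP-D3(BJ)/def2-SVP. In these terms the bond order of C3-C1 at the transition state, 0.43, and that of O4-C8, 0.42, are about the same. Counted against the product, C3-C1 has covered 46% of the way to its product bond order at the transition state, and O4-C8 has covered 43% of the way to its product bond order. The bonds that only change their order stand with a C6-C9 bond order of 1.38, a C3-C6 bond order of 1.37 and a C1-C8 bond order of 1.30. On average the two forming bonds stand at 45% of their change in bond order. On the place of the saddle point along the path, the blind forecast that the transition state would be central holds: the transition state is central.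

The electrons move as well: partner A has taken up 0.25 e of charge at the transition state. At the methylene end of partner B the calculation finds a charge of -0.47 e on C8 at the reactant end of the path and a charge of -0.21 e on C8 at the transition state.

What remains is the energy. Here the level is M06-2X/def2-TZVP//B3LYP-D3(BJ)/def2-SVP in the gas phase and the energies are given in free energy (low modes after Grimme, 1 M), unless something else is named; a barrier is counted from the separated molecules. The ring closure comes with a -12.8 kcal/mol reaction energy in free energy (low modes after Grimme, 1 M) between the separate, relaxed molecules of the two sides at M06-2X/def2-TZVP//B3LYP-D3(BJ)/def2-SVP in the gas phase. A continuum of solvent has its own effect: going from the gas phase to the SMD (solvation model based on density) continuum model of toluene at B3LYP-D3(BJ)/def2-SVP, in electronic energy, raises the barrier, counted from the separated molecules, by 1.3 kcal/mol, and going from the gas phase to the SMD (solvation model based on density) continuum model of acetonitrile at B3LYP-D3(BJ)/def2-SVP, in electronic energy, raises the barrier, counted from the separated molecules, by 2.5 kcal/mol. The climb to the saddle point amounts to a barrier of 49.3 kcal/mol in free energy (low modes after Grimme, 1 M) above the separated molecules at M06-2X/def2-TZVP//B3LYP-D3(BJ)/def2-SVP in the gas phase. The blind forecast of 27.0 kcal/mol for the barrier in free energy (low modes after Grimme, 1 M) above the separated molecules at M06-2X/def2-TZVP//B3LYP-D3(BJ)/def2-SVP in the gas phase was 22.3 kcal/mol too low.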